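Notes to self on the allyl vinyl ether `Oc1ccc(/[CH:1]=[CH:8]\[O:5][CH2:4][CH:7]=[CH2:2])cc1`, starting with what the drawing says. C1 is the vinyl carbon that carries the para-hydroxyphenyl ring, and it is doubly bonded to C8. C8 is attached to the ether oxygen O5. On the other side of O5 comes the allyl part: the methylene C4, then C7, then the terminal methylene C2. The allyl part has no group of its own beyond hydrogens. The whole change is `Oc1ccc(/[CH:1]=[CH:8]\[O:5][CH2:4][CH:7]=[CH2:2])cc1>>Oc1ccc([C@@H:1]([CH2:2][CH:7]=[CH2:4])[CH:8]=[O:5])cc1`. C1-C2 forms and O5-C4 breaks. C8-O5 rises to a double bond, which gives the aldehyde, and C4-C7 rises to a double bond as well. C1-C8 drops to a single bond, and C7-C2 drops to a single bond too. The product is `[CH2:4]=[CH:7][CH2:2][C@@H:1]([CH:8]=[O:5])c1ccc(O)cc1`, with C1 now a stereocentre.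

The fork: both paths change the very same bonds and end at the same product as drawn. The reacting atoms form a ring of six atoms at the transition state, and the two paths go by the shape of that ring, chair or boat.

What would one guess from the structures alone? The forecaster reasoned that the partial bonds of the chair would be staggered, while it pictured the two parts of the boat ring as eclipsed. It thought that the ends of the boat would lean toward each other, with repulsion expected between their hydrogens. The forecaster argued that the aryl group on C1 would make the boat still less comfortable. It reasoned that nothing in the open chain would force a boat. The forecaster assumed that the aryl group would help both shapes alike. The forecaster expected that the chair path would have the lower barrier, and it expected a moderate gap since the only substituent sits on a terminal carbon.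

Convention for the energies: barriers are counted from the reactant at its lowest located minimum; unless something else is named they are given in electronic energy, in the gas phase, at ωB97M-V/def2-TZVP//B3LYP-D3(BJ)/def2-SVP. On which shape comes out below, the blind forecast that the chair path would have the lower barrier holds: the barrier in electronic energy above the reactant at its lowest located minimum at ωB97M-V/def2-TZVP//B3LYP-D3(BJ)/def2-SVP in the gas phase on the boat path, 35.3 kcal/mol, is higher than that on the chair path, 31.2 kcal/mol. As for the size of the difference, the blind forecast of 5.5 kcal/mol for the gap by which the chair path would lie below the other, both barriers taken in electronic energy above the reactant at its lowest located minimum at ωB97M-V/def2-TZVP//B3LYP-D3(BJ)/def2-SVP in the gas phase, came out 1.4 kcal/mol too large, which counts as a hit.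

Now the geometries, one path at a time. The optimised chair structure shows C1-C2 at 2.49 Å and O5-C4 at 2.01 Å at the chair transition state. Its boat counterpart has C1-C2 at 2.59 Å and O5-C4 at 2.11 Å at the boat transition state. For anything on bond progress, by bond order is meant the Wiberg bond order in the IAO basis, at B3LYP-D3(BJ)/def2-SVP. In the chair, on average the two forming and breaking bonds stand at 43% of their change in bond order at the chair transition state, and at the chair transition state, O5-C4 is further along than C1-C2. In the boat, on average the two forming and breaking bonds stand at 46% of their change in bond order at the boat transition state, and at the boat transition state, C1-C2 is less advanced than O5-C4. Concerning position along the path, the transition state is central in both paths.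

The verdict from the common zero: the chair path is favoured over the boat path, of the paths computed, and the barrier in electronic energy above the reactant at its lowest located minimum at ωB97M-V/def2-TZVP//B3LYP-D3(BJ)/def2-SVP in the gas phase of the boat path lies 4.1 kcal/mol above that of the chair path.

What sets the two saddle points apart, one question at a time. On the breaking bond, O5-C4 at the boat transition state, 2.11 Å, is longer than that bond at the chair transition state, 2.01 Å. On mean progress, the mean share of their change in bond order that the two forming and breaking bonds have made at the chair transition state, 43%, and that at the boat transition state, 46%, are about the same. On how evenly the bonds change, the synchronicity at the boat transition state, 0.52, is smaller than that at the chair transition state, 0.59. On the energy of the overall change, the reaction energy in electronic energy between the separate, relaxed molecules of the two sides at ωB97M-V/def2-TZVP//B3LYP-D3(BJ)/def2-SVP in the gas phase on the chair path, -16.5 kcal/mol, and that on the boat path, -16.8 kcal/mol, are about the same. With the geometry's own method, the barrier in electronic energy above the reactant at its lowest located minimum at B3LYP-D3(BJ)/def2-SVP in the gas phase on the boat path, 27.7 kcal/mol, is higher than that on the chair path, 24.7 kcal/mol.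

And the C1-C2 distance at the transition state, how does it go with the barrier?

In this pair the lower barrier in electronic energy above the reactant at its lowest located minimum at ωB97M-V/def2-TZVP//B3LYP-D3(BJ)/def2-SVP in the gas phase goes with the shorter C1-C2 distance at the transition state.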